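Which bonds have to be made and broken in `C[CH2:7][c:3]1[n:8][o:9][c:5](=O)[o:2]1>>C[CH2:7][N:8]=[C:3]=[O:2].O=[C:5]=[O:9]`? As drawn, from left to right, this step is a loss of carbon dioxide from a dioxazolone to an isocyanate (the Lossen type). One new bond forms, C7-N8, and three bonds break: C7-C3, N8-O9 and C5-O2.

What is the starting molecule? The reactant `C[CH2:7][c:3]1[n:8][o:9][c:5](=O)[o:2]1` is a five-membered ring of two oxygens, one nitrogen and two carbons. Read along the labels, the ring runs from C3 to N8, on to O9, to C5, to O2, and back to C3. C5 is bonded to both ring oxygens, O9 and O2, and it also carries a carbonyl oxygen outside the ring. C3 is bonded to N8 and O2 within the ring.

What sits on the reacting atoms? C3 bears an ethyl group, attached through its methylene carbon, C7. The methyl carbon of that group is bonded to C7 and has no label, and none of its bonds changes. N8, O9 and O2 carry no substituent, and the ring atoms bear no hydrogen. The ethyl group and the carbonyl oxygen are thus the only groups on the ring, and they stand on opposite carbons of it: C3 and C5 are separated by O2 on one side.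

Where does the ethyl group go? N8 is a ring neighbour of C3. C7-C3 breaks and C7-N8 forms, so the ethyl group moves from a carbon to the adjacent nitrogen, and it keeps its methyl carbon and both methylene hydrogens.

What becomes of the ring? N8-O9 breaks and C5-O2 breaks, so the ring is cut at two places and falls into two molecules. One piece of the ring holds C3, N8 and O2, the other holds C5, O9 and the carbonyl oxygen.

What do the two products look like? The larger one is `C[CH2:7][N:8]=[C:3]=[O:2]`, with the ethyl group on N8 and with C3 standing between N8 and O2 in an open chain. In it, C3-O2 rises to a double bond. The smaller one is `O=[C:5]=[O:9]`, in which C5 carries O9 and the former carbonyl oxygen. In it, O9-C5 rises to a double bond.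

Where, on the path from the ring to these two products, does the saddle point lie, and where does that stand among the steps of its class?

Energies are electronic, at B3LYP-D3(BJ)/def2-SVP in the gas phase, counted from the minimum at the reactant end of the path; how far a bond has come means the share made of its change in Wiberg bond order between the path's two ends. The step has a barrier of 38.5 kcal/mol and a reaction energy of -44.0 kcal/mol. The saddle point has C7-N8 at 2.21 Å (bond order 0.15), C7-C3 at 1.57 Å (bond order 0.82), N8-O9 at 1.93 Å (bond order 0.34) and C5-O2 at 2.20 Å (bond order 0.17).

There the four forming and breaking bonds have come 46% of their way on the mean; in its class, 65 steps computed alike, the median is 45% and eight of ten lie between 44% and 46%: this step lies at the upper edge of that span, within a point of its end. Up to a reaction energy of -46.0 kcal/mol, their median, these steps make up the more downhill half, with saddle points at a median of 45%; the other half at 46%: within a point of each other: in this class the two halves do not part; this step is of the less downhill half. Its class beside two others computed alike, in the order of their median reaction energies; each gives that median and the median of how far the bonds have come at the saddle points: this step's class, 65 steps: -46.0 kcal/mol, 45%; a transfer of two hydrogens from an amine borane to a carbonyl group, 97 steps: -15.3 kcal/mol, 38%; a [1,5]-sigmatropic hydrogen shift, 508 steps: -3.4 kcal/mol, 49%. Eight of ten or more of the steps of this step's class keep within one point of its median; allow for as much on a next step of the class.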